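Which groups sit on or next to the reacting atoms can be read from the step as drawn, `C[CH:8]=[CH2:9].N[CH2:1][C:6](N)(O)[OH:2]>>N[C:6](O)=[O:2].C[CH2:8][CH2:9][CH2:1]N`. What is called its class here: steps of two public data sets, computed anew, whose bonds form, break and change in order between the same elements and in the same pattern as this one's. Two uncharged, open-chain molecules stand on each side. One reactant is propene, `[CH2:9]=[CH:8]C`. Its double bond joins C8 and C9: C8 bears a methyl group and one hydrogen, and C9 is a terminal methylene carbon with two hydrogens. Neither carbon bears a heteroatom. The other reactant, `N[CH2:1][C:6](N)(O)[OH:2]`, is a chain of two carbons. C6 carries four single bonds: to C1, to an amino group, to a hydroxyl group, and to O2, the oxygen of a second hydroxyl group, which bears H2. C1 is a methylene carbon with an amino group of its own. The two amino groups of this reactant sit on adjacent carbons, one on C1 and one on C6. H2-C8 forms at the carbon that bears the methyl group, and C1-C9 forms at the terminal carbon of the alkene. O2-H2 breaks, and C6-C1 breaks, which parts the carbon chain of the second reactant. C6-O2 rises to a double bond, and C8-C9 drops to a single bond. At the saddle point the reacting atoms form a ring of six atoms: C1, C6, O2, H2, C8 and C9. New on the right are a carbon-oxygen double bond in carbamic acid, `N[C:6](=[O:2])O`, where C6 bears O2, a hydroxyl group and an amino group, and a carbon-carbon bond in butylamine, `C[CH2:8][CH2:9][CH2:1]N`, where C1 bears the amino group and C9, and C8 bears the former H2 in addition to its methyl group. Geometries from B3LYP-D3(BJ)/def2-SVP; on them electronic energies in the gas phase, barriers from the separated molecules. This step's barrier reads 91.6 kcal/mol at M06-2X/def2-TZVP and 92.5 kcal/mol at ωB97M-V/def2-TZVP, a move by +0.9 kcal/mol. Eight of ten of the 68 steps of its class computed alike show a move between -1.1 kcal/mol and +1.4 kcal/mol, with a median of -0.3 kcal/mol: this step lies inside that span. Between M06-2X/def2-TZVP and ωB97M-V/def2-TZVP the class's median move is small, -0.3 kcal/mol: on a next step of this class computed alike it is the allowance that counts: 1.7 kcal/mol around the barrier at M06-2X/def2-TZVP with the median added, as in eight of ten or more of these steps. For this step too the sum came within the allowance: 91.3 kcal/mol, 1.2 kcal/mol from its barrier at ωB97M-V/def2-TZVP; taken as it is, the barrier at M06-2X/def2-TZVP misses that at ωB97M-V/def2-TZVP by 0.9 kcal/mol; this step is one of the 68 steps counted.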